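`C#[C:1]/[C:9](C)=[N:7]\[H].O=[C:8]=[O:3]`

The reacting atoms form a ring of six at the saddle point, C1, C9, N7, H7, O3 and C8, in the reaction `C#[C:1]/[C:9](C)=[N:7]\[H].O=[C:8]=[O:3]>>C[C:9]#[N:7].C#[C:1][C:8](=O)[OH:3]`. What has to be read off the structures before any number is worth asking for? On the left, C9 carries a methyl group and the alkyne through C1, and N7 carries H7 on a carbon-nitrogen double bond; beside this molecule stands carbon dioxide. On the right, C9-N7 is drawn as a triple bond, and C8 has become the carbon of an acid group that holds the alkyne through C1. So C8-C1 forms and O3-H7 forms, while C9-C1 breaks and N7-H7 breaks. C8-O3 drops to a single bond. H7 passes from N7 to O3, and C1 passes from C9 to C8.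

A barrier for this step is a barrier at some level, and a careful reader asks which one. The saddle point and the minima on both sides were optimised at B3LYP-D3(BJ)/def2-SVP, and each other level here is a single point on those geometries. The level is B3LYP-D3(BJ)/def2-SVP in the gas phase and the energies are given in electronic energy, unless something else is named; a barrier is counted from the separated molecules. What does the dispersion term contribute? What does each of the other levels do to the barrier? How high is the barrier at each level, and what is the reaction energy?

Start with the dispersion term. At B3LYP-D3(BJ)/def2-SVP, in electronic energy, the D3(BJ) dispersion term lowers the barrier, counted from the separated molecules, by 4.2 kcal/mol. What, then, does a change of both functional and basis set do? Set against B3LYP-D3(BJ)/def2-SVP, M06-2X/def2-TZVP//B3LYP-D3(BJ)/def2-SVP raises the barrier, counted from the separated molecules, by 8.2 kcal/mol, both in electronic energy in the gas phase. The remaining level has the same basis set as that one and a functional of its own. Set against B3LYP-D3(BJ)/def2-SVP, ωB97M-V/def2-TZVP//B3LYP-D3(BJ)/def2-SVP raises the barrier, counted from the separated molecules, by 9.8 kcal/mol, both in electronic energy in the gas phase.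

A shift is only a difference, so what height stands behind each one? On the geometries optimised at B3LYP-D3(BJ)/def2-SVP, the saddle point's and those of the minima on both sides, the barrier in electronic energy above the separated molecules in the gas phase comes to 54.1 kcal/mol at B3LYP-D3(BJ)/def2-SVP, 58.3 kcal/mol at B3LYP/def2-SVP, 62.3 kcal/mol at M06-2X/def2-TZVP and 63.9 kcal/mol at ωB97M-V/def2-TZVP.

The same doubt applies to the two sides of the reaction: how far apart do they lie at each level? The calculation gives a reaction energy of 19.7 kcal/mol in electronic energy between the separate, relaxed molecules of the two sides at B3LYP-D3(BJ)/def2-SVP in the gas phase. Beside it stands a reaction energy of 18.8 kcal/mol in electronic energy between the separate, relaxed molecules of the two sides at B3LYP/def2-SVP//B3LYP-D3(BJ)/def2-SVP in the gas phase. The last two entries are a reaction energy of 16.2 kcal/mol in electronic energy between the separate, relaxed molecules of the two sides at M06-2X/def2-TZVP//B3LYP-D3(BJ)/def2-SVP in the gas phase and a reaction energy of 17.3 kcal/mol in electronic energy between the separate, relaxed molecules of the two sides at ωB97M-V/def2-TZVP//B3LYP-D3(BJ)/def2-SVP in the gas phase.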